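`C/[N:6]=[N+:9](\C)[N-:3]C(=O)C(F)(F)F.CO[C:8]#[CH:7]>>CO[C:8]1=[CH:7][N:6](C)[N:9](C)[N:3]1C(=O)C(F)(F)F`

`COC(=O)[N-:3]/[N+:9](C)=[N:6]/C.CO[C:8]#[CH:7]>>COC(=O)[N:3]1[N:9](C)[N:6](C)[CH:7]=[C:8]1OC`

Read from left to right, both reactions drawn here are of one class: each is a 1,3-dipolar cycloaddition of an azimine to an alkyne.

The single change between the two structures stands on N3: the trifluoroacetyl member carries a trifluoroacetyl group on that atom, the methoxycarbonyl member a methoxycarbonyl group. In both groups a carbonyl carbon is bonded directly to N3; that carbon bears a trifluoromethyl group in the trifluoroacetyl member and a methoxy group in the methoxycarbonyl member. The rest of the drawing is common to the two members. The azimine is an open chain of three nitrogens, N6, N9 and N3, drawn with a double bond N6-N9, a single bond N9-N3, a formal positive charge on N9 and a formal negative charge on N3. N6 and N9 each bear a methyl group. The alkyne is methoxyethyne: C7 is its terminal carbon with one hydrogen, and C8 bears the methoxy group. Two bonds form, N6-C7 and N3-C8, and none breaks. N6-N9 drops to a single bond, and C7-C8 goes from a triple to a double bond. The changed group thus sits on an atom that gains a bond, at one end of the nitrogen chain. Each product is a neutral five-membered ring running N3, N9, N6, C7, C8, with methyl groups on N6 and N9, the methoxy group on C8 and the changed group on N3.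

Both members' barriers are counted from the separated molecules; no structure is optimised anew in the solvent model: the geometries are the gas-phase ones; two barriers that lie 1.0 kcal/mol or less apart count as too close to call; the kind of energy and the level stay the same throughout: electronic energy, at B3LYP-D3(BJ)/def2-SVP. In the gas phase, the trifluoroacetyl member has a barrier of 3.6 kcal/mol and the methoxycarbonyl member one of 6.5 kcal/mol, a gap of 2.9 kcal/mol with the trifluoroacetyl member as the lower. The trifluoroacetyl member comes to a barrier of 7.5 kcal/mol in a conductor-like polarizable continuum model of toluene, the methoxycarbonyl member to one of 9.7 kcal/mol, a gap of 2.2 kcal/mol with the trifluoroacetyl member as the lower. The barriers move by +3.9 kcal/mol for the trifluoroacetyl member and by +3.2 kcal/mol for the methoxycarbonyl member between the gas phase and the conductor-like model of toluene; the gap between the two, counted as the methoxycarbonyl member's barrier less the trifluoroacetyl member's, changes from +2.9 kcal/mol to +2.2 kcal/mol, by 0.7 kcal/mol. For the 532 pairs counted in this class, which 359 reactions make up, the median size of a barrier's move is 2.0 kcal/mol, that of a gap's move 0.6 kcal/mol; 1.2 kcal/mol or less holds for eight of ten gaps; where the gap is called in the gas phase, in 355 pairs, the order holds in the conductor-like model of toluene in 325, turns in 2 and is too close to call in 28; this pair is among those counted. As for a further pair of this class, the gap in the gas phase carries over to the conductor-like model of toluene as it is, within 1.2 kcal/mol in eight cases of ten; a barrier by itself moves by 2.0 kcal/mol in the median, at least twice as far as a gap (0.6 kcal/mol); how true the continuum model is lies outside these numbers. This pair's own move of the gap, 0.7 kcal/mol, lies within the 1.2 kcal/mol of eight in ten; and the order stands: the lower barrier is the trifluoroacetyl member's in the gas phase and in the conductor-like model of toluene.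

How often such an estimate holds was counted on some computed cases of the class; for further cases it may hold less often.

Outside that comparison, on the same geometries, the more reliable ωB97M-V/def2-TZVP gives gas-phase barriers of 11.6 kcal/mol for the trifluoroacetyl member and 14.8 kcal/mol for the methoxycarbonyl member.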